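`O=C(C(F)(F)F)[C:9](C(=O)C(F)(F)F)=[S+:6][O-:2].CS[CH:3]=[CH2:7]`

Two trifluoroacetyl groups sit on C9, the carbon double-bonded to S6, and S6 holds O2, with a formal plus charge on S6 and a formal minus charge on O2. On the other partner the double bond runs between C3 and C7: C3 carries a methylthio group and one hydrogen, and C7 is a plain methylene end. Here is the whole thing as drawn: `O=C(C(F)(F)F)[C:9](C(=O)C(F)(F)F)=[S+:6][O-:2].CS[CH:3]=[CH2:7]>>CS[C@H:3]1[O:2][S:6][C:9](C(=O)C(F)(F)F)(C(=O)C(F)(F)F)[CH2:7]1`. Reading across the arrow, C9-C7 forms, tying the carbon with the two trifluoroacetyl groups to the methylene end, and O2-C3 forms, tying the oxygen to the carbon with the methylthio group. C9-S6 drops to a single bond, and so does C7-C3. The product as drawn is a five-membered ring of one oxygen, one sulfur and three carbons, with both trifluoroacetyl groups on one ring carbon and the methylthio group on the carbon next to the oxygen.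

The step drawn here, read from left to right, is a 1,3-dipolar cycloaddition of a sulfine (a thiocarbonyl oxide) to an alkene. The path followed here passes through the endo transition state. The drawing tells me which end of the alkene goes where, and it leaves open where the transition state lies and how the two new bonds share the work. For what comes next, the level is B3LYP-D3(BJ)/def2-SVP in the gas phase, the energies are given in electronic energy and a barrier is counted from the complex of the two partners, unless something else is named. Charges are IAO charges and bond orders are Wiberg bond orders in the IAO basis.

The two distances to watch on the way up are C9-C7 and O2-C3. At 24% of the stretch of the path in which the bonds change, the electronic energy at B3LYP-D3(BJ)/def2-SVP in the gas phase is 13.6 kcal/mol above the complex of the two partners, with C9-C7 at 2.34 Å (bond order 0.23), O2-C3 at 2.70 Å (0.09).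

Where does the transition state lie? The transition state comes at 40% of the stretch of the path in which the bonds change. How high is it? The calculation gives a barrier of 16.7 kcal/mol at B3LYP-D3(BJ)/def2-SVP in the gas phase, in electronic energy, above the complex of the two partners. Next to it stands a barrier of 20.3 kcal/mol at ωB97M-V/def2-TZVP//B3LYP-D3(BJ)/def2-SVP in the gas phase, in electronic energy, above the complex of the two partners.

Do the two new bonds change together or one after the other? Along the path C9-C7 changes before O2-C3. At what place does each of them reach its halfway mark? C9-C7 is half changed at 39% of the stretch of the path in which the bonds change, and O2-C3 is half changed at 74% of that stretch. Which of the two has come further at the transition state itself? At the transition state, O2-C3 is less advanced than C9-C7. And is that transition state early or late? At the transition state the two forming bonds stand, on average, at 36% of their change in bond order; under 40% counts as early and over 60% as late, so it is early; the per cent of the stretch measures something else, the place on the way. The path runs in one stage.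

Beyond the saddle point, C9-C7 and O2-C3 are again the bonds to read. At 49% of the stretch of the path in which the bonds change, the electronic energy at B3LYP-D3(BJ)/def2-SVP in the gas phase is 14.9 kcal/mol above the complex of the two partners, with C9-C7 at 1.81 Å (bond order 0.72), O2-C3 at 2.52 Å (0.25). From the point at 49% of that stretch the energy has 41.5 kcal/mol yet to fall to the minimum at the product end of the path. The step as a whole comes to a -26.6 kcal/mol reaction energy at B3LYP-D3(BJ)/def2-SVP in the gas phase, in electronic energy, between the minima at the two ends of the path.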